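Start with what is drawn: `C=C[N:2]=[N+:6]=[N-:3].Fc1cccc([C:8]#[CH:5])c1>>C=C[n:2]1[n:6][n:3][cH:5][c:8]1-c1cccc(F)c1`. The azide `C=C[N:2]=[N+:6]=[N-:3]` has its vinyl group on N2, with N6 in the middle and N3 at the free end. In the alkyne `Fc1cccc([C:8]#[CH:5])c1`, C8 carries the ring and C5 carries a hydrogen. N2-C8 and N3-C5 form in the same step, and the ring of `C=Cn1nncc1-c1cccc(F)c1` closes.

The one change is the group on C8. The 3-fluorophenyl member has the ring drawn above, and the oxazol-2-yl member has the alkyne `C#Cc1ncco1`. So the varied group stands directly on an atom that takes on a new bond.

The forecaster reasoned that a more electron-poor alkyne would take up donation from the azide more strongly. It thought that the 3-fluorophenyl ring would withdraw only mildly through induction from the meta position. The forecaster judged the oxazole carbon between ring oxygen and ring nitrogen to be strongly electron-deficient and expected a lowered acceptor orbital on the alkyne. It concluded that the oxazol-2-yl member would have the lower barrier, and it guessed a size for the gap.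

Energies are given in electronic energy at ωB97M-V/def2-TZVP//B3LYP-D3(BJ)/def2-SVP in the gas phase and a barrier is counted from the separated molecules, unless something else is named. On the direction, the blind forecast that the oxazol-2-yl member would have the lower barrier holds: the barrier in electronic energy above the separated molecules at ωB97M-V/def2-TZVP//B3LYP-D3(BJ)/def2-SVP in the gas phase for the oxazol-2-yl member, 17.6 kcal/mol, is lower than that for the 3-fluorophenyl member, 19.9 kcal/mol. The blind forecast of 1.5 kcal/mol for the gap by which the oxazol-2-yl member would lie below the other, both barriers taken in electronic energy above the separated molecules at ωB97M-V/def2-TZVP//B3LYP-D3(BJ)/def2-SVP in the gas phase, came out 0.8 kcal/mol too small, which counts as a hit. Swapping the rings back, the barrier in electronic energy above the separated molecules at ωB97M-V/def2-TZVP//B3LYP-D3(BJ)/def2-SVP in the gas phase of the 3-fluorophenyl member lies 2.3 kcal/mol above that of the oxazol-2-yl member.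

Now the two saddle points, with one convention to note: bond orders are Wiberg bond orders in the IAO basis, at B3LYP-D3(BJ)/def2-SVP. C8 carries the changed group. The bond to look at next is N2-C8. N2-C8 at the transition state of the oxazol-2-yl member, 2.20 Å, is shorter than that bond at the transition state of the 3-fluorophenyl member, 2.27 Å. The other new bond is N3-C5, at the alkyne carbon with the hydrogen. N3-C5 at the transition state of the 3-fluorophenyl member, 2.10 Å, is shorter than that bond at the transition state of the oxazol-2-yl member, 2.15 Å.

Each member on its own, then. Inside the oxazol-2-yl member, N3-C5 at the transition state of the oxazol-2-yl member, 2.15 Å, is shorter than N2-C8, 2.20 Å, and at the transition state of the oxazol-2-yl member, N3-C5 and N2-C8 are about equally far along. Inside the 3-fluorophenyl member, N2-C8 at the transition state of the 3-fluorophenyl member, 2.27 Å, is longer than N3-C5, 2.10 Å. As for progress along the two bonds, the two members are about the same in the share of its change in bond order that N2-C8 has made and the share of its change in bond order that N3-C5 has made, all at the transition state. Placing the saddle points on the path, the transition state is early in both members.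

Now the far end of the step, the finished rings: the reaction energy in electronic energy between the separate, relaxed molecules of the two sides at ωB97M-V/def2-TZVP//B3LYP-D3(BJ)/def2-SVP in the gas phase for the 3-fluorophenyl member, -70.8 kcal/mol, is higher than that for the oxazol-2-yl member, -75.5 kcal/mol. The barriers also exist at the level of the geometries: the barrier in electronic energy above the separated molecules at B3LYP-D3(BJ)/def2-SVP in the gas phase for the 3-fluorophenyl member, 13.5 kcal/mol, is higher than that for the oxazol-2-yl member, 10.7 kcal/mol.

Does the N2-C8 distance at the transition state go along with the barrier here?

In this pair the lower barrier in electronic energy above the separated molecules at ωB97M-V/def2-TZVP//B3LYP-D3(BJ)/def2-SVP in the gas phase goes with the shorter N2-C8 distance at the transition state.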